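`C[Si](C)(C)O[C:5]1=[C:1](C)[CH2:4][S@:2](=O)[O:7][CH2:6]1>>C[Si](C)(C)O[C:5]([C:1](C)=[CH2:4])=[CH2:6].O=[S:2]=[O:7]`

`C[C:1]1=[C:5](c2cccc([N+](=O)[O-])c2)[CH2:6][O:7][S@@:2](=O)[CH2:4]1>>C[C:1]([C:5](c1cccc([N+](=O)[O-])c1)=[CH2:6])=[CH2:4].O=[S:2]=[O:7]`

Each of the two reactions drawn here, read from left to right, is a retro-hetero-Diels-Alder loss of sulfur dioxide from a sultine to a diene.

The single change between the two structures is the group on C5. The trimethylsiloxy member carries an oxygen there that bears a trimethylsilyl group, and the 3-nitrophenyl member carries a benzene ring bound directly to C5, with a nitro group at the meta position of that ring. The rest of the two molecules is drawn alike. Each is a six-membered ring running through C1, C4, S2, O7, C6 and C5, with a double bond joining C5 and C1. C1 bears a methyl group, C4 and C6 are methylene carbons, and S2 bears an oxygen outside the ring as well as its ring bonds to C4 and O7.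

In both reactions two bonds break, C4-S2 and C6-O7, and no pair of atoms that was unjoined in the sultine becomes bonded. C4-C1 rises to a double bond, C5-C6 rises to a double bond, and O7-S2 rises to a double bond, while C1-C5 drops to a single bond. The changed group therefore stands directly on a reacting atom: C5 stays bonded to C1 and C6, and C6 is the carbon that gives up its bond to O7. The products are sulfur dioxide, made up of S2, O7 and the outer oxygen, and a diene whose four-carbon chain runs through C4, C1, C5 and C6, with the methyl group still on C1 and the varied group still on C5.

Gaps of 1.0 kcal/mol or less are left uncalled; all barriers here are electronic energies in the gas phase; a barrier means, for both members, the height above the reactant at its lowest located minimum; the energies at both levels rest on the geometries optimised at B3LYP-D3(BJ)/def2-SVP. The members are compared by their exo transition states, and the endo ones are left out.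

For the trimethylsiloxy member the barrier at M06-2X/def2-TZVP is 28.7 kcal/mol, for the 3-nitrophenyl member it is 27.2 kcal/mol: the two lie 1.5 kcal/mol apart, and the 3-nitrophenyl member has the lower barrier.

The trimethylsiloxy member's barrier stands at 28.1 kcal/mol and the 3-nitrophenyl member's at 26.7 kcal/mol at ωB97M-V/def2-TZVP: the 3-nitrophenyl member has the lower one, by 1.4 kcal/mol.

The trimethylsiloxy member's barrier moves by -0.6 kcal/mol from M06-2X/def2-TZVP to ωB97M-V/def2-TZVP, the 3-nitrophenyl member's by -0.5 kcal/mol; with its sign, as the 3-nitrophenyl member's barrier less the trimethylsiloxy member's, the gap reads -1.5 kcal/mol and then -1.4 kcal/mol: a move of 0.1 kcal/mol.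

Across 240 counted pairs of 221 reactions in this class, the median size of a barrier's move is 0.3 kcal/mol, that of a gap's move 0.2 kcal/mol; 0.5 kcal/mol or less holds for eight of ten gaps; where the gap is called at M06-2X/def2-TZVP, in 110 pairs, the order holds at ωB97M-V/def2-TZVP in 98, turns in none and is too close to call in 12; the count holds this pair too.

Should a further pair of this class come up, the gap at M06-2X/def2-TZVP carries over to ωB97M-V/def2-TZVP as it is, within 0.5 kcal/mol in eight cases of ten; a barrier by itself moves by 0.3 kcal/mol in the median, more than a gap (0.2 kcal/mol) but less than twice as far; these numbers are on the change of level alone, not on how true either level is.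

This pair's gap moves by 0.1 kcal/mol, within the 0.5 kcal/mol that eight of ten keep; the order of the two holds, with the 3-nitrophenyl member the lower at M06-2X/def2-TZVP as at ωB97M-V/def2-TZVP.

How often such an estimate holds was counted on some computed cases of the class; for further cases it may hold less often.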